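Bonds to make and break, on the labelled reaction `C[C:5]1(O)N[C:6]1(N[C:8](O)=[O:9])[OH:2]>>C[C:5]1(O)N[C:6](=[O:2])N[C:8]1(O)[OH:9]`: C8-C5 and O9-H2 form, C5-C6 and O2-H2 break. The steps classed with this one are steps that start from one molecule, taken from two public data sets and computed anew; they share one pattern of bonds with it: a carbon-carbon bond forms, a hydrogen-oxygen bond forms, a carbon-carbon bond breaks, a hydrogen-oxygen bond breaks, a carbon-oxygen single bond becomes a double bond and a carbon-oxygen double bond becomes a single bond. In the steps of one class the same bonds change and the same ones share an atom; the members have at most 10 non-hydrogen atoms. The reactant is an aziridine: a three-membered ring of C5, C6 and a nitrogen bearing one hydrogen. C5 carries a methyl group and a hydroxyl group. C6 carries the hydroxyl oxygen O2, with H2 on it, and an exocyclic nitrogen. That nitrogen, also bearing one hydrogen, ties C6 to C8, the carbon of a carbamic acid group, where C8 holds a hydroxyl group and the double-bonded O9. C5-C6 is an edge of the three-membered ring, so its loss opens the aziridine, and the ring nitrogen becomes the one atom between C5 and C6. C5 then has C8 as its carbon neighbour in place of C6. H2 starts on O2 and ends on O9. C6-O2 rises to a double bond, and C8-O9 drops to a single bond. At the saddle point the reacting atoms C5, C6, O2, H2, O9 and C8 form a ring of six atoms. New in the product is a five-membered ring of C5, a nitrogen, C6, a second nitrogen and C8, a cyclic urea: C6 now bears the carbonyl oxygen O2 between the two nitrogens, and C8 bears two hydroxyl groups and the new bond to C5. In this class one molecule passes through the saddle point; level, geometries and harmonic frequencies: B3LYP-D3(BJ)/def2-SVP, gas phase; both barriers count from the minimum at the reactant end of the path. At absolute zero the vibrations still hold energy, the zero-point energy; its change up to the saddle point corrects the electronic barrier. This step's barrier: 64.6 kcal/mol in electronic energy, 61.9 kcal/mol with zero-point energy; the correction is -2.7 kcal/mol. Over 162 counted steps of the class: a median correction of -3.3 kcal/mol, -4.6 kcal/mol to -2.2 kcal/mol for four in five; this step's correction lies inside that range. A margin of 1.3 kcal/mol around the electronic barrier less 3.3 kcal/mol took in at least four in five of these steps: keep it for a further step. Here: 61.3 kcal/mol with the median correction, 61.9 kcal/mol by the calculation: 0.6 kcal/mol apart, inside the margin.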